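`C/[N:3]=[CH:4]/[CH:2]=[C:9](/C(F)F)[O:6][C:8](C)=O>>C[N:3](/[CH:4]=[CH:2]\[C:9](C(F)F)=[O:6])[C:8](C)=O`

`C/[N:3]=[CH:4]/[CH:2]=[C:9](/c1cccc(F)c1)[O:6][C:8](C)=O>>C[N:3](/[CH:4]=[CH:2]\[C:9](c1cccc(F)c1)=[O:6])[C:8](C)=O`

One class holds both reactions shown: taken from left to right as drawn, either one is a 1,5-shift of an acyl group from oxygen to nitrogen.

The difluoromethyl member and the 3-fluorophenyl member share the same chain and the same bond changes. On the left-hand side of each stands an open chain: a methyl group on N3, a double bond between N3 and C4, a single bond between C4 and C2, and a double bond between C2 and C9. C9 carries the oxygen O6, and O6 carries an acetyl group through its carbonyl carbon C8. The right-hand side is again an open chain, now with the acetyl group on nitrogen. It has one bond that the left-hand side lacks, the new bond N3-C8, and O6-C8 is lost. Along the chain, N3-C4 drops to a single bond, C4-C2 rises to a double bond, C2-C9 drops to a single bond and C9-O6 rises to a double bond. N3 now has three single bonds, to its methyl group, C4 and C8, and O6 is a carbonyl oxygen on C9.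

One group is changed. The difluoromethyl member has a carbon bearing two fluorines and one hydrogen on C9. The 3-fluorophenyl member has a benzene ring there, with its fluorine meta to the ring carbon bonded to C9. On both sides the group stands on C9, an atom whose bonds to C2 and O6 change. C9 is next to O6, the atom that loses C8. N3, the atom that gains C8, is further off, with C2 and C4 between it and C9.

Structures are not part of the comparison: reactants and products are those optimised at B3LYP-D3(BJ)/def2-SVP for both levels; lower means more negative or less positive, and a lower member is named only where the two differ by more than 1.0 kcal/mol; the four reaction energies are electronic energies, computed for the gas phase; right-hand side less left-hand side, taken between the reactant and the product, each at its lowest located minimum: that is either member's reaction energy.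

The reaction energies at B3LYP-D3(BJ)/def2-SVP are -11.4 kcal/mol (the difluoromethyl member) and -12.4 kcal/mol (the 3-fluorophenyl member); with a difference of 1.0 kcal/mol no lower member is named.

The difluoromethyl member's reaction energy at ωB97M-V/def2-TZVP amounts to -8.2 kcal/mol, the 3-fluorophenyl member's to -9.5 kcal/mol, so that the 3-fluorophenyl member lies 1.3 kcal/mol lower.

Subtracting the difluoromethyl member's reaction energy from the 3-fluorophenyl member's gives the energy of a formal exchange: the 3-fluorophenyl member's reaction forwards, the difluoromethyl member's backwards.

The step from B3LYP-D3(BJ)/def2-SVP to ωB97M-V/def2-TZVP changes the reaction energy of the difluoromethyl member by +3.2 kcal/mol and that of the 3-fluorophenyl member by +2.9 kcal/mol; the difference between the two changes by 0.3 kcal/mol, from -1.0 kcal/mol to -1.3 kcal/mol.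

The count for this class covers 170 pairs built from 149 reactions: this change of level shifts a reaction energy by 2.7 kcal/mol and the difference within a pair by 0.5 kcal/mol, median sizes; in eight pairs out of ten the difference changes by at most 1.4 kcal/mol; for the 108 pairs that can be ranked at B3LYP-D3(BJ)/def2-SVP, the ranking at ωB97M-V/def2-TZVP is the same in 96, reversed in 1 and too close to call in 11; this pair is one of the pairs counted for the class.

Given a further pair from this class, no correction is applied: the difference at B3LYP-D3(BJ)/def2-SVP is taken over at ωB97M-V/def2-TZVP, and eight times out of ten that misses by 1.4 kcal/mol or less; in 96 of the 108 ranked pairs the lower member stays the same; single reaction energies are shifted at least twice as much, 2.7 kcal/mol against 0.5 kcal/mol in the median; the accuracy of either level is not what these counts test.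

This pair's own difference changes by 0.3 kcal/mol between the two settings, within the rule's 1.4 kcal/mol; and a ranking is possible at ωB97M-V/def2-TZVP (the 3-fluorophenyl member lower) but not at B3LYP-D3(BJ)/def2-SVP.

How often such an estimate holds was counted on some computed cases of the class; for further cases it may hold less often.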